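`C=[C:6](C)[O:1][N:8](O)[NH2:7]`

Student: How high is the barrier of this step, and how far does the number depend on the level at which it is evaluated?

Tutor: Start with the ring of atoms in which the bonds change: C6, O1, N8 and N7 form a ring of four atoms at the saddle point. To see where that ring comes from, read the reactant `C=[C:6](C)[O:1][N:8](O)[NH2:7]`. C6 is the substituted carbon of the alkene, and it carries a methyl group and O1. O1 is bonded to N8, and N8 carries a hydroxyl group and the amino nitrogen N7. The products are `C=[C:6](C)[NH2:7]` and `O[N:8]=[O:1]`. In the amine product N7 sits on C6, so C6-N7 forms. O1 has left the carbon, so C6-O1 breaks. N7 has left its nitrogen neighbour, so N8-N7 breaks. In the second product N8-O1 rises to a double bond. The amino group and the oxygen trade places on C6, and the molecule falls into two fragments.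

What does this exchange cost, and where does the energy end on the product side? A convention comes before any value: energies are given in electronic energy at B3LYP-D3(BJ)/def2-SVP in the gas phase, unless something else is named, and a barrier is counted from the minimum at the reactant end of the path. The geometries of the saddle point and of the minima on both sides were optimised at B3LYP-D3(BJ)/def2-SVP; the other levels are single points on those geometries. For the climb to the saddle point the calculation finds a barrier of 53.1 kcal/mol in electronic energy above the minimum at the reactant end of the path at B3LYP-D3(BJ)/def2-SVP in the gas phase. From end to end of the path there is a reaction energy in electronic energy between the minima at the two ends of the path at B3LYP-D3(BJ)/def2-SVP in the gas phase that comes to -34.2 kcal/mol.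

Now take the other levels by name. The next evaluation yields a barrier of 56.4 kcal/mol in electronic energy above the minimum at the reactant end of the path at M06-2X/def2-TZVP//B3LYP-D3(BJ)/def2-SVP in the gas phase. Against the geometry's own level, in electronic energy in the gas phase, the change from B3LYP-D3(BJ)/def2-SVP to M06-2X/def2-TZVP//B3LYP-D3(BJ)/def2-SVP raises the barrier, counted from the minimum at the reactant end of the path, by 3.3 kcal/mol. For the products, this level has a reaction energy in electronic energy between the minima at the two ends of the path at M06-2X/def2-TZVP//B3LYP-D3(BJ)/def2-SVP in the gas phase that comes to -29.3 kcal/mol.

The remaining level comes with a barrier of 53.2 kcal/mol in electronic energy above the minimum at the reactant end of the path at ωB97M-V/def2-TZVP//B3LYP-D3(BJ)/def2-SVP in the gas phase. Its products stand at a reaction energy in electronic energy between the minima at the two ends of the path at ωB97M-V/def2-TZVP//B3LYP-D3(BJ)/def2-SVP in the gas phase that comes to -32.1 kcal/mol. As for the shift, in electronic energy in the gas phase, the change from B3LYP-D3(BJ)/def2-SVP to ωB97M-V/def2-TZVP//B3LYP-D3(BJ)/def2-SVP moves the barrier, counted from the minimum at the reactant end of the path, by 0.1 kcal/mol, which counts as about the same.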